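`C/[N:6]=[CH:7]/[CH:1]=[C:9](/C)[O:8][C:3](C)=O>>C[N:6](/[CH:7]=[CH:1]\[C:9](C)=[O:8])[C:3](C)=O`

`CC[C:7](/[CH:1]=[C:9](/C)[O:8][C:3](C)=O)=[N:6]\C>>CC/[C:7](=[CH:1]/[C:9](C)=[O:8])[N:6](C)[C:3](C)=O`

Read from left to right, both reactions drawn here are of one class: each is a 1,5-shift of an acyl group from oxygen to nitrogen.

The single change between the two structures stands on C7: the hydrogen member carries a hydrogen atom there, the ethyl member an ethyl group. Each reactant is an open chain that runs from the imine nitrogen N6, which bears a methyl group, through C7 and C1 to C9, which bears a methyl group and the oxygen O8. N6 is double-bonded to C7 and C1 is double-bonded to C9. O8 carries an acetyl group with C3 as its carbonyl carbon, and each reactant is thus an enol acetate. In both members the N6-C3 bond forms and the O8-C3 bond breaks, and the acetyl group passes from O8 to N6. Along the chain, N6-C7 drops to a single bond, C7-C1 rises to a double bond, C1-C9 drops to a single bond and C9-O8 rises to a double bond. C7 is bonded directly to N6, the atom that receives the acetyl group, and the changed group sits next to that reacting atom. Each product is an amide at N6, which carries the methyl and acetyl groups, with a methyl ketone at C9.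

No structure is optimised anew for either level: the geometries are those of B3LYP-D3(BJ)/def2-SVP; no lower barrier is named where the two lie within 1.0 kcal/mol; for either member a barrier is the height above the reactant at its lowest located minimum; the numbers compared are electronic energies in the gas phase. At B3LYP-D3(BJ)/def2-SVP the calculation gives 8.2 kcal/mol for the hydrogen member and 5.8 kcal/mol for the ethyl member; between the two lies a gap of 2.4 kcal/mol, the ethyl member being the lower. The hydrogen member's barrier stands at 10.1 kcal/mol and the ethyl member's at 6.5 kcal/mol at B3LYP-D3(BJ)/def2-TZVP; the ethyl member's is the lower by 3.6 kcal/mol. With the change of level the hydrogen member's barrier moves by +1.9 kcal/mol and the ethyl member's by +0.7 kcal/mol: the gap (the ethyl member's barrier less the hydrogen member's) goes from -2.4 kcal/mol to -3.6 kcal/mol and so moves by 1.2 kcal/mol. With 151 pairs of 137 reactions of this class counted, the median size of a barrier's move is 2.2 kcal/mol, that of a gap's move 0.5 kcal/mol; 1.2 kcal/mol or less is the move of eight gaps in ten; of the 92 pairs with a called gap at B3LYP-D3(BJ)/def2-SVP the order is the same at B3LYP-D3(BJ)/def2-TZVP for 85, the other way round for none and too close to call for 7; this pair is one of those counted. Turning to a further pair of the class, the gap at B3LYP-D3(BJ)/def2-TZVP is estimated as the gap at B3LYP-D3(BJ)/def2-SVP, plus or minus 1.2 kcal/mol in eight cases of ten; a barrier by itself moves by 2.2 kcal/mol in the median, at least twice as far as a gap (0.5 kcal/mol); these numbers leave aside how near either level comes to the truth. Here the gap moves by 1.2 kcal/mol, which is within the allowance of 1.2 kcal/mol; the order of the two holds, with the ethyl member the lower at B3LYP-D3(BJ)/def2-SVP as at B3LYP-D3(BJ)/def2-TZVP.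

How often such an estimate holds was counted on some computed cases of the class; for further cases it may hold less often.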